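The bonds I have to make in `CC[C:2]#[N+:6][O-:7].CN(C)C(=O)[C:4]#[N:5]>>CC[c:2]1[n:6][o:7][c:4](C(=O)N(C)C)[n:5]1` are C2-N5 and O7-C4. I commit to that pair and read on. The step drawn here, read from left to right, is a 1,3-dipolar cycloaddition of a nitrile oxide to a cyano group. C2 carries the ethyl group and sits in a triple bond to N6. N6 carries a formal positive charge and is bonded to O7, which carries a formal negative charge. In the other molecule, C4 carries the dimethylamide group and sits in a triple bond to N5. Now I walk round the product. C2 is joined to N6, N6 to O7, O7 to C4, C4 to N5, and N5 back to C2, so a ring of five atoms closes. Nothing is drawn as breaking: each old neighbour stays a neighbour. C2-N6 and N5-C4 are triple bonds on the left and ring bonds on the right. At the transition state the reacting atoms form a ring of five atoms.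

Three questions stay open. How high does that saddle point stand? Is that height one number or several? Where does the step end?

I fix the convention now: unless something else is named, an energy here is an electronic energy at ωB97M-V/def2-TZVP on geometries from B3LYP-D3(BJ)/def2-SVP in the gas phase and a barrier is counted from the separated molecules. On that footing, the saddle point carries a 10.9 kcal/mol barrier at ωB97M-V/def2-TZVP//B3LYP-D3(BJ)/def2-SVP in the gas phase, in electronic energy, above the separated molecules. That is one number for one saddle point. I keep the structures and turn to the other numbers for it. Level after level on the same structures (the saddle point and the minima on both sides, from B3LYP-D3(BJ)/def2-SVP), the barrier in electronic energy above the separated molecules in the gas phase reads 7.5 kcal/mol at B3LYP-D3(BJ)/def2-SVP, 11.8 kcal/mol at B3LYP/6-31G(d), 11.1 kcal/mol at M06-2X/6-31G(d), 14.1 kcal/mol at M06-2X/def2-TZVP and 10.9 kcal/mol at ωB97M-V/def2-TZVP. I take the shifts one at a time, starting from the level of the geometries. First, going from B3LYP-D3(BJ)/def2-SVP to B3LYP/6-31G(d)//B3LYP-D3(BJ)/def2-SVP, in electronic energy in the gas phase, raises the barrier, counted from the separated molecules, by 4.3 kcal/mol. Next, going from B3LYP-D3(BJ)/def2-SVP to M06-2X/6-31G(d)//B3LYP-D3(BJ)/def2-SVP, in electronic energy in the gas phase, raises the barrier, counted from the separated molecules, by 3.6 kcal/mol. Then, going from B3LYP-D3(BJ)/def2-SVP to M06-2X/def2-TZVP//B3LYP-D3(BJ)/def2-SVP, in electronic energy in the gas phase, raises the barrier, counted from the separated molecules, by 6.6 kcal/mol.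

That settles the second question, and I leave the saddle point. The third question takes me to the other end of the path. The step shows a -41.8 kcal/mol reaction energy at B3LYP-D3(BJ)/def2-SVP in the gas phase, in electronic energy, between the minima at the two ends of the path. The path shows a -48.6 kcal/mol reaction energy at ωB97M-V/def2-TZVP//B3LYP-D3(BJ)/def2-SVP in the gas phase, in electronic energy, between the minima at the two ends of the path.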